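Exam question: in the step `[H]/N=[CH:1]\[N:4](O)/[C:2](N)=[N:8]/[H]>>[H]/N=[CH:1]\[NH:8]/[C:2](N)=[N:4]/O`, which bonds are made and broken, and what margin does a further step of its class need on the barrier?

Answer: C1-N8 has to be made and N4-C1 has to be broken.

What changes in this step is this: a carbon-nitrogen bond forms, a carbon-nitrogen bond breaks, a carbon-nitrogen single bond becomes a double bond and a carbon-nitrogen double bond becomes a single bond; the class of this step holds steps that start from one molecule, taken from a public data set and computed anew, that share one pattern of such changes with it. The class takes in which changing bonds share an atom and leaves out all else in a structure; in size the members go up to 9 non-hydrogen atoms.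

The reactant is one molecule, an open chain of seven non-hydrogen atoms without formal charges. N4 carries three single bonds: to C1, to C2 and to a hydroxyl group. C1 bears one hydrogen and a double bond to an imine nitrogen that bears a hydrogen of its own. C2 bears an amino group and a double bond to N8, and N8 bears one hydrogen. N8 and C1 are three bonds apart in this structure, linked through C2 and N4. At the saddle point the reacting atoms C1, N4, C2 and N8 form a ring of four atoms. C2-N8 drops to a single bond and N4-C2 rises to a double bond. The product is again an open chain: N8 now links C1 and C2 through single bonds, and N4 bears the hydroxyl group and the double bond to C2.

The two barriers are taken from the minimum at the reactant end of the path; one level serves throughout, B3LYP-D3(BJ)/def2-SVP in the gas phase, for geometries and harmonic frequencies too; in this class one molecule passes through the saddle point. At absolute zero the vibrations still hold energy, the zero-point energy; its change up to the saddle point corrects the electronic barrier. In electronic energy the barrier is 44.8 kcal/mol, with zero-point energy 42.9 kcal/mol: this step's correction comes to -1.9 kcal/mol. In the 76 steps counted for this class the median correction is -2.2 kcal/mol, four in five from -3.1 kcal/mol to -1.5 kcal/mol; this step's correction lies inside that range. With 2.2 kcal/mol taken off, the electronic barrier met the barrier with zero-point energy within 0.9 kcal/mol in at least four of five counted steps; the same serves for a further step of the class. On this step the rule predicts 42.6 kcal/mol, the calculation finds 42.9 kcal/mol, 0.3 kcal/mol away, inside the margin.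

How often such an estimate holds was counted on some computed cases of the class; for further cases it may hold less often.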